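`CC(C)(C)[C:3](=[CH2:7])[CH2:9][N+:8](C)(C)[O-:1]`

A tert-butyl group sits on C3 and two methyl groups sit on N8 in the reaction as drawn, `CC(C)(C)[C:3](=[CH2:7])[CH2:9][N+:8](C)(C)[O-:1]>>CC(C)(C)[C:3]([CH2:7][O:1][N:8](C)C)=[CH2:9]`.

As drawn, from left to right, this step is a [2,3]-Meisenheimer rearrangement of an allylic amine oxide.

What is the starting molecule? It is neutral overall and carries two formal charges side by side. N8 is positive, with four bonds: to the two methyl groups, to the methylene carbon C9 and to O1. O1 is negative, and N8 is its sole bonded partner. C9 is joined to C3, and C3 bears three groups: C9, the tert-butyl group and a double bond to C7, the terminal methylene carbon. Neither molecule of the reaction holds a ring. Read from the oxygen, the reacting atoms form the chain O1, N8, C9, C3, C7. C7 and C9 each hold two hydrogens; C3 holds none.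

Which bonds change? The two ends of that chain link up: C7-O1 forms. C9-N8 breaks. C3-C9 rises to a double bond, and C7-C3 drops to a single bond. The nitrogen-oxygen bond is present on both sides of the reaction, the two methyl groups stay on N8, and the tert-butyl group stays on C3.

What is new in the product, `[CH2:9]=[C:3]([CH2:7][O:1][N:8](C)C)C(C)(C)C`? Both formal charges are gone. O1 now bears C7 and N8, and N8 is a neutral nitrogen with three bonds. C7 is now a methylene group between C3 and O1, and the terminal methylene carbon is now C9.

B3LYP-D3(BJ)/def2-SVP, gas phase, for energies, geometries and harmonic frequencies alike; in this class one molecule passes through the saddle point, and both barriers count from the reactant at its lowest located minimum. The energy that vibrations keep at absolute zero, the zero-point energy, differs between starting point and saddle point: that difference is added. 14.3 kcal/mol in electronic energy, 12.2 kcal/mol with zero-point energy: a correction of -2.1 kcal/mol. Four in five of 33 counted reactions of the class show a correction from -1.7 kcal/mol to -0.9 kcal/mol, median -1.5 kcal/mol. Among these reactions a correction of -1.5 kcal/mol brought the electronic barrier to the one with zero-point energy, within a margin of 0.6 kcal/mol, in at least four cases in five. 14.3 kcal/mol less 1.5 kcal/mol leaves 12.8 kcal/mol; computed: 12.2 kcal/mol; the gap, 0.6 kcal/mol, lies inside the margin. On the same geometries the more reliable ωB97M-V/def2-TZVP gives this step an electronic barrier of 23.9 kcal/mol.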